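Start with what is drawn. `c1ccc([C:3]#[N+:4][S-:9])cc1` has a phenyl ring on C3, and C3 is triple-bonded to N4, which carries the terminal sulfur S9. `C/[CH:5]=[CH:1]/c1ccoc1` is an alkene with a methyl group on C5 and a furan ring on C1. The ends of these two molecules can pair up in two ways. Path 1 is `c1ccc([C:3]#[N+:4][S-:9])cc1.C/[CH:5]=[CH:1]/c1ccoc1>>C[C@@H:5]1[C:3](c2ccccc2)=[N:4][S:9][C@H:1]1c1ccoc1`: C3-C5 and S9-C1 form, and the furan-bearing carbon ends up bonded to sulfur. Path 2 is `c1ccc([C:3]#[N+:4][S-:9])cc1.C/[CH:5]=[CH:1]/c1ccoc1>>C[C@@H:5]1[S:9][N:4]=[C:3](c2ccccc2)[C@H:1]1c1ccoc1`: C3-C1 and S9-C5 form, and the methyl-bearing carbon ends up bonded to sulfur. Two new bonds appear on each path. Either way the product is a five-membered ring holding one sulfur and one nitrogen. On both paths C5-C1 drops to a single bond and C3-N4 drops to a double bond.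

The forecaster reasoned that the furan ring would act as a donor and make the alkene the nucleophile of the pair. It reasoned that the alkene's occupied orbital would be concentrated on C5 and that the vacant orbital of the other molecule would be concentrated on C3. Matching large with large should then give the C3-C5 bond of path 1. The forecaster thought that the furan-bearing C1 would sit more comfortably next to sulfur than next to C3, because sulfur forms a long bond. The forecaster expected that path 1 would have the lower barrier, and that the gap would be clear-cut.

The level is ωB97M-V/def2-TZVP//B3LYP-D3(BJ)/def2-SVP in the gas phase, the energies are given in electronic energy and a barrier is counted from the separated molecules, unless something else is named. On the barriers themselves, the blind forecast that path 1 would have the lower barrier does not hold: the barrier in electronic energy above the separated molecules at ωB97M-V/def2-TZVP//B3LYP-D3(BJ)/def2-SVP in the gas phase on path 1, 10.9 kcal/mol, is higher than that on path 2, 8.4 kcal/mol. As for the size of the gap, the blind forecast of 2.5 kcal/mol for the gap by which path 1 would lie below the other, both barriers taken in electronic energy above the separated molecules at ωB97M-V/def2-TZVP//B3LYP-D3(BJ)/def2-SVP in the gas phase, came out 5.0 kcal/mol too large.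

In the energies at ωB97M-V/def2-TZVP, path 2 is favoured over path 1, of the paths computed. Put as a single figure, the barrier in electronic energy above the separated molecules at ωB97M-V/def2-TZVP//B3LYP-D3(BJ)/def2-SVP in the gas phase of path 2 lies 2.5 kcal/mol below that of path 1. The levels tried differ on this verdict, and the one given here is that of ωB97M-V/def2-TZVP. At the product end, the reaction energy in electronic energy between the separate, relaxed molecules of the two sides at ωB97M-V/def2-TZVP//B3LYP-D3(BJ)/def2-SVP in the gas phase on path 1, -49.3 kcal/mol, and that on path 2, -49.8 kcal/mol, are about the same.

What sets the two transition states apart? Charges are IAO charges and bond orders are Wiberg bond orders in the IAO basis, at B3LYP-D3(BJ)/def2-SVP. The transition state is early in both paths. Taking the two new bonds as a pair, the mean share of their change in bond order that the two forming bonds have made at the transition state of path 2, 32%, is larger than that at the transition state of path 1, 26%. Next comes the balance between them: the synchronicity at the transition state of path 1, 0.82, is smaller than that at the transition state of path 2, 0.94. S9-C5 and C3-C1 are about equally far along at the transition state of path 2.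

The charges are the other thing to compare. At the ends of the sulfur-containing molecule, the charge on C3 at the transition state of path 1, 0.09 e, is more negative than that at the transition state of path 2, 0.12 e, while the charge on S9 at the transition state of path 1, 0.01 e, and that at the transition state of path 2, 0.02 e, are about the same. The alkene carbons come next. Path 1 shows C5 with a charge of -0.14 e at the transition state of path 1 and C1 with a charge of -0.12 e. Path 2 shows C1 with a charge of -0.17 e at the transition state of path 2 and C5 with a charge of -0.10 e.

One comparison remains, taken at the level of the optimised geometries: the barrier in electronic energy above the separated molecules at B3LYP-D3(BJ)/def2-SVP in the gas phase on path 1, 5.3 kcal/mol, and that on path 2, 5.0 kcal/mol, are about the same.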